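In the reactant `[H]/[N:6]=[C:2](/[C:8](C)=[CH:3]\C)[N:1](N)N` the carbon C2 carries three things: the imine nitrogen N6 with its hydrogen, the nitrogen N1, and the alkene carbon C8. N1 bears two amino groups. C8 bears a methyl group and is doubly bonded to C3, which in turn holds a methyl group and a hydrogen. In the product `C[CH:3]([C:8](C)=[C:2]=[NH:6])[N:1](N)N` the same N1, with both amino groups still on it, sits on C3, and C2 stands between two double bonds, one to C8 and one to N6. Read from the drawings, N1-C3 forms and N1-C2 breaks. C8-C3 drops to a single bond, and C2-C8 rises to a double bond. The reacting atoms N1, C2, C8 and C3 close a ring of four atoms at the transition state.

From the structures alone the forecaster reasoned that such a shift of a nitrogen group along three carbons is electronically unfavourable. It reasoned that only the lone pair on N1 would soften the cost, and from this balance it guessed the height of the barrier. The forecaster judged the cumulated product to be the higher-energy functional group, so the transition state was expected to be late. The forecaster thought that N1 must lift away from C2 in order to reach across, so N1-C2 was expected to change before N1-C3. With one transition state and no plateau in view, the path should run in one stage.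

Two conventions are needed for following the path. For the energies, energies are given in electronic energy at B3LYP-D3(BJ)/def2-SVP in the gas phase, unless something else is named, and a barrier is counted from the minimum at the reactant end of the path. For the bonds, bond orders are Wiberg bond orders in the IAO basis.

The place to look is the middle of the stretch, where N1 is in contact with both C2 and C3 of the four-membered ring: at 50% of the stretch of the path in which the bonds change the electronic energy at B3LYP-D3(BJ)/def2-SVP in the gas phase is 55.0 kcal/mol above the minimum at the reactant end of the path, with N1-C3 at 1.82 Å (bond order 0.67), N1-C2 at 1.57 Å (0.78). What remains to be seen is where N1 stands with respect to C2 and C3 once the changes are complete. At the end, at 100% of that stretch the energy is 30.3 kcal/mol, with N1-C3 at 1.48 Å (bond order 0.95), N1-C2 at 2.27 Å (0.10).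

Where does the top of the path lie? In the calculation the transition state lies at 45% of the stretch of the path in which the bonds change. Regarding its position: the blind forecast that the transition state would be late does not hold: judged by how far the bond changes have come, the transition state is early.

Which of the two bonds to N1 moves on the way? N1-C3 reaches half of its change at 44% of the stretch of the path in which the bonds change, whereas N1-C2 reaches half of its change at 69% of that stretch. On the sequence, the blind forecast that N1-C2 would change before N1-C3 along the path does not hold: along the path N1-C3 changes before N1-C2. The forecast that the path would run in one stage holds: along the path the bonds change in one stage.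

How high is the climb? The path has a barrier in electronic energy above the minimum at the reactant end of the path at B3LYP-D3(BJ)/def2-SVP in the gas phase that comes to 56.7 kcal/mol. A single-point energy on the same geometries yields a barrier in electronic energy above the minimum at the reactant end of the path at ωB97M-V/def2-TZVP//B3LYP-D3(BJ)/def2-SVP in the gas phase that comes to 57.3 kcal/mol. As to the height, the blind forecast of 39.0 kcal/mol for the barrier in electronic energy above the minimum at the reactant end of the path at B3LYP-D3(BJ)/def2-SVP in the gas phase came out 17.7 kcal/mol too low.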